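At the reactant end of the path, all bonds of the two molecules stand as drawn on the left of this reaction: `c1ccc([C:9]#[N+:3][S-:1])cc1.C[Se][CH:5]=[CH2:6]>>C[Se][C@H:5]1[C:9](c2ccccc2)=[N:3][S:1][CH2:6]1`. The step drawn here, read from left to right, is a 1,3-dipolar cycloaddition of a nitrile sulfide to an alkene. In the nitrile sulfide `[S-:1][N+:3]#[C:9]c1ccccc1` a phenyl ring is attached to C9, and the chain runs from C9 through N3 to S1, with a formal positive charge on N3 and a formal negative charge on the terminal S1. C9-N3 is drawn as a triple bond on the left. The alkene `[CH2:6]=[CH:5][Se]C` joins C5 and C6 by a double bond; C5 carries selenium, which bears a methyl group, and C6 is a methylene end.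

The right side of the reaction shows two new bonds. C9-C5 forms and S1-C6 forms, and these tie the two molecules into `C[Se][C@@H:5]1[CH2:6][S:1][N:3]=[C:9]1c1ccccc1`. The product has a ring of five atoms, among them one sulfur and one nitrogen. Its ring runs through C5, C9, N3, S1 and C6. C5-C6 drops to a single bond. C9-N3 is drawn as a double bond on the right. The formal charges on N3 and S1 are gone from the drawing, with S1 now bonded to N3 and C6. The phenyl ring stays on C9, and the selenium group stays on C5, which is drawn as a stereocentre.

Two conventions hold from here on. The setting, unless another is named: electronic energy, B3LYP-D3(BJ)/def2-SVP, the gas phase, with a barrier measured from the complex of the two partners. Bond orders are Wiberg bond orders in the IAO basis and charges are IAO charges.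

The atoms to look at along the path are the pairs C9 with C5 and S1 with C6. At 2% of the stretch of the path in which the bonds change, the electronic energy at B3LYP-D3(BJ)/def2-SVP in the gas phase is 7.8 kcal/mol above the complex of the two partners, with C9-C5 at 2.75 Å (bond order 0.04), S1-C6 at 3.01 Å (0.07).

Where does the transition state lie? The transition state is reached at 42% of the stretch of the path in which the bonds change. How high is it? The calculation finds a barrier of 13.9 kcal/mol at B3LYP-D3(BJ)/def2-SVP in the gas phase, in electronic energy, above the complex of the two partners. Right beside it stands a barrier of 16.4 kcal/mol at ωB97M-V/def2-TZVP//B3LYP-D3(BJ)/def2-SVP in the gas phase, in electronic energy, above the complex of the two partners. How much of their change in bond order have the two forming bonds made there? At the transition state the two forming bonds stand, on average, at 29% of their change in bond order; under 40% counts as early and over 60% as late, so it is early; the per cent of the stretch measures something else, the place on the way. The path has a single stage.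

On the product side of the transition state, the pairs to look at remain C9 with C5 and S1 with C6. At 76% of the stretch of the path in which the bonds change, the electronic energy at B3LYP-D3(BJ)/def2-SVP in the gas phase is 4.5 kcal/mol below the complex of the two partners, with C9-C5 at 1.80 Å (bond order 0.82), S1-C6 at 2.35 Å (0.75). At 76% of that stretch the path is not yet at its end: the energy there lies 32.4 kcal/mol above the minimum at the product end of the path. The computed step has a -36.9 kcal/mol reaction energy at B3LYP-D3(BJ)/def2-SVP in the gas phase, in electronic energy, between the minima at the two ends of the path. This step's reaction energy is better taken from ωB97M-V/def2-TZVP, which on the same geometries gives -45.7 kcal/mol.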